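The step is drawn as `COC(=O)[N-:5]/[N+:6](C)=[N:7]/C.C1C[CH:4]=[CH:2]O1>>COC(=O)[N:5]1[N:6](C)[N:7](C)[C@@H:4]2CCO[C@H:2]12`, and the groups on and next to its reacting atoms can be read straight from that drawing. The step drawn here, read from left to right, is a 1,3-dipolar cycloaddition of an azimine to an alkene. The azimine is a chain of three nitrogen atoms. Its end atom N5 carries a methoxycarbonyl group and a formal negative charge. The central atom N6 carries a methyl group and a formal positive charge. The other end atom, N7, carries a methyl group and is drawn doubly bonded to N6. The alkene partner is a ring of five atoms: one oxygen, two methylene carbons and the alkene carbons C2 and C4. C2 bears one hydrogen and is bonded to the ring oxygen; C4 bears one hydrogen and is bonded to a ring methylene carbon. The two ends of the azimine therefore meet two different alkene carbons, and the drawing pairs them in one way: N5 with the oxygen-bearing C2, N7 with C4. Two bonds form, N7-C4 and N5-C2. N7-N6 drops to a single bond, and C4-C2 drops to a single bond. N6-N5 is drawn single on both sides of the arrow. At the saddle point the reacting atoms form a ring of five atoms, and the arrangement is exo. New in the product is a ring of three nitrogens and two carbons, sharing C2 and C4 with the oxygen ring and carrying no formal charges; C2 now bears N5 beside its oxygen, and C4 bears N7. Counted from the complex of the two partners: electronic energies, gas phase, geometries from B3LYP-D3(BJ)/def2-SVP throughout. The two molecules first bind to a complex that lies 12.0 kcal/mol below them at B3LYP-D3(BJ)/def2-SVP; from the separated molecules the saddle point stands at 1.7 kcal/mol: the barriers here count from the complex, where the climb starts. One caution: in a basis of this size each partner borrows the other's basis functions once the two are close, which lowers the complex and the transition state by a few kcal/mol against the separated molecules (basis-set superposition). Between B3LYP-D3(BJ)/def2-SVP and ωB97M-V/def2-TZVP this step's barrier moves by +2.9 kcal/mol: from 13.7 kcal/mol to 16.6 kcal/mol. The 186 steps of its class computed alike show +4.7 kcal/mol in the median for that change, eight of ten between +2.8 kcal/mol and +6.3 kcal/mol: this step lies inside that span. What to allow for on a next step of this class computed alike: 1.9 kcal/mol around the barrier at B3LYP-D3(BJ)/def2-SVP with the class's median added, as in eight of ten or more of these steps. On this step itself 13.7 kcal/mol with the median added gives 18.4 kcal/mol, 1.8 kcal/mol from the 16.6 kcal/mol at ωB97M-V/def2-TZVP: within that allowance; with nothing added the two barriers lie 2.9 kcal/mol apart; this step is one of the 186 steps counted.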